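I write the step down and read it: `COC(=O)[c:5]1c(=O)o[cH:6][cH:2][cH:1]1.N#CC[CH:4]=[CH2:3]>>COC(=O)[C@:5]12C(=O)O[C@H:6]([CH:2]=[CH:1]1)[CH2:3][C@@H:4]2CC#N`. C5 carries the ester group and is bonded to the lactone carbonyl carbon. C6 is bonded to the ring oxygen and bears one hydrogen. C1 and C2 lie between those two ring atoms, each with one hydrogen. On the other partner, C4 carries a methylene group that bears the cyano group, and C3 is the terminal methylene end. I commit to the bonds now. C5-C4 forms. C6-C3 forms. C1-C2 rises to a double bond. C4-C3, C5-C1 and C2-C6 drop to single bonds. As drawn, from left to right, this step is a Diels-Alder reaction of a 2-pyrone with an alkene.

What would one expect from these structures alone? The forecaster reasoned that both new bonds should close through one transition state. It expected a single concerted stage. The forecaster argued that the ester and the lactone carbonyl should leave the ring poor in electrons. It thought that C6 should carry the largest amplitude of the accepting orbital. It reasoned that C3 should be the more nucleophilic end. It judged that C5-C4 would be the weaker pairing. The forecaster concluded that C6-C3 should change before C5-C4. The forecaster reasoned that the lost ring delocalization should place the transition state centrally, midway between the two ends. The forecaster inferred a figure for the barrier from two neutral partners.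

I turn to the path now. Energies are given in electronic energy at B3LYP-D3(BJ)/def2-SVP in the gas phase, unless something else is named, and a barrier is counted from the complex of the two partners. By bond order is meant the Wiberg bond order in the IAO basis, by charge the IAO charge. I look at C5-C4 and C6-C3 and find that at 3% of the stretch of the path in which the bonds change the electronic energy at B3LYP-D3(BJ)/def2-SVP in the gas phase is 10.7 kcal/mol above the complex of the two partners, with C5-C4 at 2.71 Å (bond order 0.05), C6-C3 at 2.57 Å (0.06).

Where does the transition state lie? The transition state comes at 46% of the stretch of the path in which the bonds change. What do C5-C4 and C6-C3 look like there? At 46% of the stretch of the path in which the bonds change the electronic energy at B3LYP-D3(BJ)/def2-SVP in the gas phase is 23.7 kcal/mol above the complex of the two partners, with C5-C4 at 2.33 Å (bond order 0.32), C6-C3 at 2.06 Å (0.46).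

How high is that pass? The calculation gives a 26.4 kcal/mol barrier in electronic energy above the complex of the two partners at ωB97M-V/def2-TZVP//B3LYP-D3(BJ)/def2-SVP in the gas phase. Beside it stands a 23.7 kcal/mol barrier in electronic energy above the complex of the two partners at B3LYP-D3(BJ)/def2-SVP in the gas phase. The blind forecast of 24.0 kcal/mol for the barrier in electronic energy above the complex of the two partners at B3LYP-D3(BJ)/def2-SVP in the gas phase lies 0.3 kcal/mol over the calculated value and counts as a hit. On its position, the blind forecast that the transition state would be central holds: the two forming bonds have made 41% of their change in bond order at the transition state, on average: by that measure (under 40% early, over 60% late) it is central; where it lies on the way, in per cent of the stretch, is another measure.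

Do C5-C4 and C6-C3 change together or one after the other? C6-C3 reaches half of its change at 48% of the stretch of the path in which the bonds change. Next, C5-C4 reaches half of its change at 57% of that stretch. The blind forecast that C6-C3 would change before C5-C4 along the path has the numbers leaning for it: they put C6-C3 ahead, though not by enough on every measure for a firm call. And the shape of the path: the forecast that the path would run in one stage holds: the path runs in one stage.

Then I return to C5-C4 and C6-C3: at 99% of the stretch of the path in which the bonds change the electronic energy at B3LYP-D3(BJ)/def2-SVP in the gas phase is 7.9 kcal/mol below the complex of the two partners, with C5-C4 at 1.75 Å (bond order 0.85), C6-C3 at 1.56 Å (0.96). The point at 99% of that stretch is not the path's end: its energy stands 8.5 kcal/mol above the minimum at the product end of the path. The step has a reaction energy in electronic energy between the minima at the two ends of the path at B3LYP-D3(BJ)/def2-SVP in the gas phase that comes to -16.4 kcal/mol.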